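Look at what sits on the reacting atoms. In `C[C:2](=N)[CH3:3]` the imine carbon C2 carries two methyl groups, one of them C3, and a double bond to nitrogen. In `C[C:7](N)=[O:5]` the carbonyl carbon C7 carries a methyl group and an amino group, and its double bond goes to O5. Here is the whole step: `C[C:2](=N)[CH3:3].C[C:7](N)=[O:5]>>[H]/N=[C:2](/C)[O:5][C:7](C)(N)[CH3:3]`. Read the right-hand side and you see O5 bridging C2 and C7, while C7 now carries two methyl groups and the amino group. C2 keeps its double bond to nitrogen and its other methyl group.

Which bonds have to change? O5-C2 forms, C7-C3 forms, C3-C2 breaks, and C7-O5 drops to a single bond. At the transition state the reacting atoms form a ring of four atoms.

What would you predict from the drawing alone? The forecaster reasoned that moving a methyl carbon from one carbon to another would be the expensive part. The forecaster argued that a methyl group would be a poor bridge, with no lone pair or pi system to carry a partly bonded carbon. The first contact of O5 with C2 should be comparatively cheap, so the forecaster expected that bond to shorten ahead of the methyl shift. The forecaster expected a path in two stages, with O5-C2 changing before C7-C3. The forecaster reasoned that the methyl transfer would dominate the energy, and that the transition state would therefore be late. The forecaster concluded that neither nitrogen would make such a shift cheap.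

Now you can walk along the path. The level is B3LYP-D3(BJ)/def2-SVP in the gas phase and the energies are given in electronic energy, unless something else is named; a barrier is counted from the complex of the two partners. Bond orders are Wiberg bond orders in the IAO basis. Keep your eye on O5-C2 and C3-C2 here: at 24% of the stretch of the path in which the bonds change the electronic energy at B3LYP-D3(BJ)/def2-SVP in the gas phase is 66.5 kcal/mol above the complex of the two partners, with C7-C3 at 2.49 Å (bond order 0.02), O5-C2 at 1.72 Å (0.40), C3-C2 at 1.72 Å (0.90).

Do the bonds change one after the other? The blind forecast that O5-C2 would change before C7-C3 along the path holds: along the path O5-C2 changes before C7-C3. Along the path C3-C2 lags behind O5-C2. In terms of progress, O5-C2 reaches half of its change at 32% of the stretch of the path in which the bonds change, and C7-C3 reaches half of its change at 65% of that stretch. The blind forecast that the path would run in two stages does not hold: along the path the bonds change in one stage.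

Where does the transition state lie? The transition state lies at 53% of the stretch of the path in which the bonds change. At the transition state, O5-C2 is further along than C7-C3. As for the position of that saddle point, the blind forecast that the transition state would be late does not hold: judged by how far the bond changes have come at the transition state, 52% on average (under 40% early, over 60% late), the transition state is central; the per cent of the stretch says where it lies on the way, which is another measure.

How high does it stand? The calculation gives a barrier in electronic energy above the complex of the two partners at ωB97M-V/def2-TZVP//B3LYP-D3(BJ)/def2-SVP in the gas phase that comes to 99.3 kcal/mol. Beside it stands a barrier in electronic energy above the complex of the two partners at B3LYP-D3(BJ)/def2-SVP in the gas phase that comes to 98.3 kcal/mol. The blind forecast of 55.0 kcal/mol for the barrier in electronic energy above the complex of the two partners at B3LYP-D3(BJ)/def2-SVP in the gas phase came out 43.3 kcal/mol too low.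

Now take C7-C3 and C3-C2 again: at 98% of the stretch of the path in which the bonds change the electronic energy at B3LYP-D3(BJ)/def2-SVP in the gas phase is 51.9 kcal/mol above the complex of the two partners, with C7-C3 at 1.81 Å (bond order 0.89), O5-C2 at 1.39 Å (0.96), C3-C2 at 2.47 Å (0.01). At 98% of that stretch the path is not yet at its end: the energy there lies 38.2 kcal/mol above the minimum at the product end of the path. The calculation finds a reaction energy in electronic energy between the minima at the two ends of the path at B3LYP-D3(BJ)/def2-SVP in the gas phase that comes to 13.7 kcal/mol.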